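Which bonds change, and between which atoms, in the step `Clc1ccccc1[CH2:7][C:8][Cl:2]>>Clc1ccccc1/[CH:7]=[CH:8]\[Cl:2]`, and what barrier does the calculation give for it?

H7-C8 has to form and H7-C7 has to break. As drawn, from left to right, this step is a 1,2-shift of hydrogen in a singlet carbene.

The reactant, `[Cl:2][C:8][CH2:7]c1ccccc1Cl`, is a neutral carbene with a side chain of two carbons, C7 and C8, on a chlorinated benzene ring. C8 is the carbene carbon: it has two neighbours, C7 and Cl2, and carries no hydrogen. C7 is a methylene carbon with four neighbours: a ring carbon, C8, H7 and a second hydrogen that bears no label. The benzene ring has six carbons and carries one chlorine of its own. The ring carbon that bears this chlorine stands directly next to the ring carbon that bears the side chain. Neither structure shows a formal charge.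

One bond forms and one bond breaks, and H7 is the atom common to both: it leaves C7 and ends on C8, the neighbouring carbon. The second hydrogen stays on C7, and Cl2 is on C8 in both structures. The ring and its chlorine take no part in the list of changing bonds. C7-C8 rises to a double bond between the two structures, and C7 and C8 stay joined throughout.

The product, `[Cl:2]/[CH:8]=[CH:7]\c1ccccc1Cl`, is an alkene: C7 now bears the ring and one hydrogen, C8 now bears Cl2 and the former H7, and the ring and Cl2 stand cis across the double bond as drawn.

The geometries come from B3LYP-D3(BJ)/def2-SVP; the barriers, electronic energies in the gas phase, count from the reactant at its lowest located minimum. From B3LYP-D3(BJ)/def2-SVP to ωB97M-V/def2-TZVP this step's barrier goes from 11.5 kcal/mol to 11.2 kcal/mol: by -0.3 kcal/mol. The class's own record, 117 steps computed alike: a median move of +0.8 kcal/mol, eight of ten from -0.7 kcal/mol to +2.2 kcal/mol: this step lies inside that span. What to allow for on a next step of this class computed alike: 1.5 kcal/mol around the barrier at B3LYP-D3(BJ)/def2-SVP with the class's median added, as in eight of ten or more of these steps. For this step the sum is 12.3 kcal/mol and the barrier at ωB97M-V/def2-TZVP 11.2 kcal/mol: 1.1 kcal/mol apart, within the allowance; without the median added the miss is 0.3 kcal/mol; this step is itself among the 117 steps counted.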